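What happens to the atoms in this step, and how high is its barrier?

Start with the groups at the reacting atoms in the drawing: `O=[C:6]1[O:5][C@H:7]2[CH:3]=[CH:8][C@:1]1(Cl)[CH:9]=[C:2]2c1ccco1>>O=[C:6]=[O:5].Cl[c:1]1[cH:8][cH:3][cH:7][c:2](-c2ccco2)[cH:9]1`. C1 bears a chlorine atom and is joined to the carbonyl carbon C6. C6 also bears the ring oxygen O5, and O5 is joined to C7. C7 bears one hydrogen, and its neighbour C2 carries a furan ring, attached through the furan carbon next to the furan oxygen.

The step drawn here, read from left to right, is a retro-Diels-Alder loss of carbon dioxide from the bicyclic adduct of a 2-pyrone and an alkyne.

The bicycle of the reactant has eight ring atoms. C1 and C7 are its bridgeheads, and three bridges of two atoms each link them. One bridge is C6 and O5; the second is C8 and C3, joined by a double bond; the third is C9 and C2, also joined by a double bond. Any two bridges, with the bridgeheads, make a six-membered ring.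

Two bonds break in this step: C1-C6 and C7-O5. Both tie the bridge of C6 and O5 to the bridgeheads. That bridge leaves as one molecule, in which O5-C6 rises to a double bond: carbon dioxide, `O=C=O`. What is new in the other product, `Cl[c:1]1[cH:8][cH:3][cH:7][c:2](-c2ccco2)[cH:9]1`, is a benzene ring built from the bridgeheads and the other two bridges. In it C1 bears the chlorine, C7 a hydrogen and C2 the furan ring, with C9 the ring carbon between C1 and C2.

In this class one molecule passes through the saddle point; level, geometries and harmonic frequencies: B3LYP-D3(BJ)/def2-SVP, gas phase; both barriers count from the reactant at its lowest located minimum. A barrier with zero-point energy is the electronic barrier plus the change in the energy that vibrations retain at absolute zero. This step's barrier is 15.3 kcal/mol in electronic energy and 13.6 kcal/mol with zero-point energy: a correction of -1.7 kcal/mol. 356 steps of the class are counted: their median correction is -1.7 kcal/mol, and four of five run from -1.9 kcal/mol to -1.5 kcal/mol; this step's correction lies inside that range. To estimate a further step of this class, take 1.7 kcal/mol off its electronic barrier and expect to be within 0.2 kcal/mol, as for at least four in five counted steps. On this step the rule predicts 13.6 kcal/mol, the calculation finds 13.6 kcal/mol, 0.0 kcal/mol away, inside the margin.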